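Read as drawn, the two partners carry their substituents directly on the atoms that react. In `CC[C:1]#[N+:2][N-:7]c1ccccc1` the ethyl group sits on C1 and the phenyl group sits on N7. N2 stands between these two termini, joined to C1 by a triple bond and bearing the formal positive charge, while N7 bears the formal negative charge. In `CS[C:3]#[CH:4]` the methylthio group sits on C3, and C4 bears a hydrogen. The two ends of the three-atom unit differ, and the two ends of the alkyne differ as well. Two orientations can be drawn, and each closes a five-membered ring with two neighbouring nitrogen atoms.

On the substituted carbon at carbon path, `CC[C:1]#[N+:2][N-:7]c1ccccc1.CS[C:3]#[CH:4]>>CC[c:1]1[n:2][n:7](-c2ccccc2)[cH:4][c:3]1SC`, C1-C3 forms and N7-C4 forms. Its product is `CCc1nn(-c2ccccc2)cc1SC`, with the methylthio group on the ring carbon next to the ethyl-bearing carbon. On the substituted carbon at nitrogen path, `CC[C:1]#[N+:2][N-:7]c1ccccc1.CS[C:3]#[CH:4]>>CC[c:1]1[n:2][n:7](-c2ccccc2)[c:3](SC)[cH:4]1`, C1-C4 forms and N7-C3 forms. Its product is `CCc1cc(SC)n(-c2ccccc2)n1`, with the methylthio group on the ring carbon next to the phenyl-bearing nitrogen. The starting molecules are shared, and the fork lies in the pairing of the atoms.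

From these structures the forecaster reasoned that C1 would be the more reactive end of the three-atom unit, with the larger frontier coefficient in the orbital that accepts electron density. It reasoned that the sulfur donor on C3 would push density toward the far end of the triple bond, and that C4 would carry the largest occupied-orbital coefficient. The forecaster argued that matching the large coefficients should pair C1 with C4 and leave C3 to bond with N7. The forecaster expected that the substituted carbon at nitrogen path would have the lower barrier.

The setting, unless another is named: electronic energy, ωB97M-V/def2-TZVP//B3LYP-D3(BJ)/def2-SVP, the gas phase; a barrier is measured from the separated molecules. Concerning the barriers, the blind forecast that the substituted carbon at nitrogen path would have the lower barrier does not hold: the barrier in electronic energy above the separated molecules at ωB97M-V/def2-TZVP//B3LYP-D3(BJ)/def2-SVP in the gas phase on the substituted carbon at nitrogen path, 5.4 kcal/mol, and that on the substituted carbon at carbon path, 4.9 kcal/mol, are about the same. Set side by side, the barrier in electronic energy above the separated molecules at ωB97M-V/def2-TZVP//B3LYP-D3(BJ)/def2-SVP in the gas phase of the substituted carbon at carbon path and that of the substituted carbon at nitrogen path lie 0.5 kcal/mol apart, which counts as about the same. The substituted carbon at carbon path and the substituted carbon at nitrogen path lie too close to name a winner. For the method that supplied the geometries, the barrier in electronic energy above the separated molecules at B3LYP-D3(BJ)/def2-SVP in the gas phase on the substituted carbon at nitrogen path, 1.2 kcal/mol, and that on the substituted carbon at carbon path, 1.7 kcal/mol, are about the same.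

The transition states themselves come next. Charges are IAO charges and bond orders are Wiberg bond orders in the IAO basis, at B3LYP-D3(BJ)/def2-SVP. How far have the forming bonds come at these two structures, and how evenly do they share the change? The transition state is early in both paths, and the two paths are about the same in the mean share of their change in bond order that the two forming bonds have made, the charge on C1 and the charge on N7, all at the transition state. The next question is the balance between the two forming bonds within each path. For that balance, the synchronicity at the transition state of the substituted carbon at nitrogen path, 0.71, is smaller than that at the transition state of the substituted carbon at carbon path, 1.00. Bond by bond, at the transition state of the substituted carbon at carbon path, C1-C3 and N7-C4 are about equally far along.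

The alkyne carbons remain to be compared, C3 with its methylthio group and C4 with its hydrogen. The calculation places -0.24 e on C3 at the transition state of the substituted carbon at carbon path and -0.22 e on C4. Across the fork, the two atoms carry -0.20 e on C3 at the transition state of the substituted carbon at nitrogen path and -0.27 e on C4.

The two products remain, each drawn from the shared pair of starting molecules. The reaction energy in electronic energy between the separate, relaxed molecules of the two sides at ωB97M-V/def2-TZVP//B3LYP-D3(BJ)/def2-SVP in the gas phase on the substituted carbon at nitrogen path, -107.1 kcal/mol, is higher than that on the substituted carbon at carbon path, -109.2 kcal/mol.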